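Start with the bonds to be made and broken, by their labels, in this reaction: `COC(OC)[C:6]#[N+:7][N-:4][C:1](OC)=[O:8]>>COC(OC)[c:6]1[o:8][c:1](OC)[n:4][n:7]1`. As drawn, from left to right, this step is a ring closure of an N-acyl nitrile imine to a 1,3,4-oxadiazole. The ring closes through the carbonyl oxygen of the alkoxycarbonyl group on nitrogen, not through that group's alkoxy oxygen. The reactant is an open chain of five heavy atoms: C6, N7, N4, C1 and O8. C6 is joined to N7 by a triple bond, N7 carries a formal positive charge, and its neighbour N4 carries a formal negative charge. C6 also carries the dimethoxymethyl group, a carbon with one hydrogen and two methoxy groups on it. C1 is bonded to N4, carries a methoxy group and is double-bonded to O8. The one new bond is C6-O8, which joins the two ends of that chain into a five-membered ring; the drawing breaks no bond outright. In the product C1-O8 drops to a single bond and N4-C1 rises to a double bond, while C6-N7 is drawn as a double bond where the reactant has a triple one. The product carries no formal charges, and its ring oxygen O8 stands between C6 and C1, with N4 and N7 bonded to each other on the other side. The level is B3LYP-D3(BJ)/def2-SVP throughout, and the kind of energy is electronic; as its zero a barrier has the reactant at its lowest located minimum; the structures are the gas-phase ones throughout, and a solvent model is laid on them in single-point calculations. This step has a barrier of 12.2 kcal/mol in the gas phase and one of 12.3 kcal/mol in a conductor-like polarizable continuum model of toluene, and the shift is +0.1 kcal/mol. With 134 steps of this class counted, eight of ten shifts lie from +0.3 kcal/mol to +1.0 kcal/mol, around a median of +0.8 kcal/mol; this step belongs to those counted and lies below that span. For a further step that belongs to this class, the barrier in the gas phase plus 0.8 kcal/mol serves as the estimate of the one in the conductor-like model of toluene; the margin on that is 0.5 kcal/mol, the farthest that the span runs from its median; such a margin leaves the continuum model's own error aside; at 0.5 kcal/mol the margin is over half of the median's 0.8 kcal/mol: the rule says which way the barrier shifts rather than how far. With this step's own numbers the rule reads 12.2 kcal/mol plus 0.8 kcal/mol, or 13.0 kcal/mol; in the conductor-like model of toluene the calculation finds 12.3 kcal/mol, so that 0.7 kcal/mol lies between the two, outside the margin; without the 0.8 kcal/mol of the rule the gap is 0.1 kcal/mol, the smaller of the two: here the 0.8 kcal/mol takes the estimate further off.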